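`COC(=O)[C:2]1=[C:7](F)[CH2:1][O:5][C:4](=O)[CH2:3]1`

The bonds to be broken are C3-C4 and C1-O5, and the reaction as drawn is `COC(=O)[C:2]1=[C:7](F)[CH2:1][O:5][C:4](=O)[CH2:3]1>>COC(=O)[C:2]([C:7](F)=[CH2:1])=[CH2:3].O=[C:4]=[O:5]`. As drawn, from left to right, this step is a retro-hetero-Diels-Alder loss of carbon dioxide from a 3,6-dihydro-2-pyranone to a diene. The reactant is a single ring of six atoms. Going round it from the alkene carbon C2, one passes C7, the methylene carbon C1, the ring oxygen O5, the carbonyl carbon C4 and the methylene carbon C3, which is bonded back to C2. The one carbon-carbon double bond of the reactant joins C2 and C7. C2 carries the methyl ester group, attached through its carbonyl carbon, and C7 carries a fluorine atom. C1 and C3 each bear two hydrogens. C4 bears a carbonyl oxygen outside the ring and is linked to O5, so C4 and O5 make up the cyclic ester link. Both breaking bonds lie in the ring, one on each side of that link: C3-C4 parts the carbonyl carbon from its methylene neighbour, and C1-O5 parts the ring oxygen from the other methylene carbon. What is made is three double bonds between atoms already bonded; no new bond joins two atoms that were apart in the reactant. C3-C2 rises to a double bond, C7-C1 rises to a double bond, and C2-C7 drops to a single bond. The O5-C4 bond rises to a double bond, and the fragment that departs, with C4 as its carbon, is carbon dioxide, `O=C=O`. The bonds to the fluorine and to the ester group stay as drawn. The diene `[CH2:1]=[C:7](F)[C:2](=[CH2:3])C(=O)OC` is an open chain: C3 and C1 are now methylene ends, C2 keeps the methyl ester group and C7 the fluorine. Barriers from the reactant at its lowest located minimum, in electronic energy, in the gas phase, on geometries optimised at B3LYP-D3(BJ)/def2-SVP. 54.5 kcal/mol at M06-2X/def2-TZVP, 52.9 kcal/mol at ωB97M-V/def2-TZVP: this step's barrier moves by -1.6 kcal/mol between the two. In its class, 476 steps computed alike, the same change comes to -1.4 kcal/mol in the median and to between -1.8 kcal/mol and -0.9 kcal/mol in eight of ten: this step lies inside that span. A next step of this class computed alike: its barrier at M06-2X/def2-TZVP plus the class's median, give or take 0.5 kcal/mol, is what to expect at ωB97M-V/def2-TZVP: it held in eight of ten or more of these steps. This step's own sum, 53.1 kcal/mol, misses its barrier at ωB97M-V/def2-TZVP by 0.2 kcal/mol: within the allowance.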